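Start with what the forecaster could see: the two structures, the bonds that change, the level, the medium and the question asked. It could see no number of the calculation, so you should sit where it sat and read the drawing. As drawn, from left to right, this step is a 1,3-dipolar cycloaddition of a diazo compound to an alkene. Partner A is `COC(=O)[C:3](C#N)=[N+:8]=[N-:1]`, which bears N1, C3 and N8, and partner B is `[CH2:7]=[CH:4]C(=O)OC`, which bears C4 and C7.

What does the drawing give you? In partner A, C3 carries an ester group and a cyano group and is doubly bonded to N8, which bears the formal positive charge. N8 is joined to the terminal N1, which bears the formal negative charge. In partner B, C4 carries the ester group and a hydrogen, and C7 is the methylene end of the double bond. Two bonds form, C3-C7 and N1-C4. C3-N8 drops to a single bond, and so does C7-C4. The product ring holds five atoms: C3, N8, N1, C4 and C7. Its C3 now bears the ester and cyano groups on a saturated carbon, and C7 has become a ring methylene.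

What would you make of that from your seat? The forecaster reasoned that both partners were depleted in electrons. It reasoned that this would weaken the frontier overlap and that the barrier should be distinctly higher than for an unsubstituted diazo compound. The forecaster thought that C3 would remain the nucleophilic end of the dipole. It assumed that C7 would be the electrophilic end of partner B. The forecaster concluded that C3-C7 should be the shorter forming bond at the transition state and that N1-C4 should still be long there. The forecaster judged that both forming bonds would be well stretched relative to their final values. It concluded that the transition state would be central.

Now turn to the calculation. What kind of path do you get? The path runs in one stage, and the saddle point carries a single imaginary frequency of 438i cm-1.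

How long are the forming bonds at that saddle point? The optimised structure has C3-C7 measuring 2.12 Å at the transition state. The forecast of 2.25 Å for C3-C7 is 0.13 Å longer than the calculated value and counts as a hit. Look then at the partner bond, where the same structure has N1-C4 measuring 2.23 Å. The forecast of 2.60 Å for N1-C4 is 0.37 Å longer than the calculated value. For scale, the closed ring has C3-C7 measuring 1.55 Å at the product end of the path and N1-C4 measuring 1.51 Å.

How high is the climb, and what does the step release? Here energies are given in electronic energy at ωB97M-V/def2-TZVP//B3LYP-D3(BJ)/def2-SVP in the gas phase, unless something else is named, and a barrier is counted from the complex of the two partners. Across the whole step you have a reaction energy in electronic energy between the minima at the two ends of the path at ωB97M-V/def2-TZVP//B3LYP-D3(BJ)/def2-SVP in the gas phase that comes to -19.1 kcal/mol. Keeping the structures of the saddle point and of the minima on both sides as B3LYP-D3(BJ)/def2-SVP gave them, the barrier in electronic energy above the complex of the two partners in the gas phase is 20.8 kcal/mol at B3LYP-D3(BJ)/def2-SVP, 22.0 kcal/mol at B3LYP/6-31G(d), 19.0 kcal/mol at B3LYP-D3(BJ)/6-31G(d), 19.7 kcal/mol at PBE0-D3(BJ)/def2-TZVP and 23.1 kcal/mol at ωB97M-V/def2-TZVP. The blind forecast of 18.0 kcal/mol for the barrier in electronic energy above the complex of the two partners at ωB97M-V/def2-TZVP//B3LYP-D3(BJ)/def2-SVP in the gas phase lies 5.1 kcal/mol under the calculated value.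

That leaves the look of the saddle point, and for this you need one convention: by bond order is meant the Wiberg bond order in the IAO basis, by charge the IAO charge, at B3LYP-D3(BJ)/def2-SVP. How far have the forming bonds come? The saddle point shows a bond order of 0.41 for C3-C7 at the transition state and a bond order of 0.33 for N1-C4. Around the rest of the ring you read a bond order of 1.13 for C3-N8, a bond order of 1.46 for C7-C4 and a bond order of 2.32 for N8-N1. The two forming bonds taken as a pair have a synchronicity of 0.89 at the transition state. What about the motion across the saddle? There, of the stretching of the two forming bonds in the imaginary mode, C3-C7 makes up 61%. Now put the bond orders on a scale from start to finish. C3-C7 stands at 43% of its change in bond order at the transition state, and N1-C4 stands at 34% of its change in bond order. On average the two forming bonds stand at 39% of their change in bond order. The blind forecast that the transition state would be central does not hold: the saddle point is early.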